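Look at the drawing with me: `C/[N:5]=[CH:4]/[C:3](C#N)=[C:7](/C)[CH3:2]>>C[NH:5]/[CH:4]=[C:3](/C#N)[C:7](C)=[CH2:2]`. What sits on the reacting atoms? N5 carries a methyl group and a double bond to C4, and C4 bears one hydrogen. C3 carries the cyano group. C7 carries two methyl groups, and one of them, C2, holds H2, the hydrogen that travels.

The step drawn here, read from left to right, is a [1,5] sigmatropic shift of hydrogen from a methyl group, cis to the imine carbon and facing the lone pair of nitrogen, to the nitrogen of a 1-azadiene, giving a dienamine.

What has to change, then? H2-N5 forms and H2-C2 breaks. You can read the remaining changes off the drawn product: C2-C7 rises to a double bond, C3-C4 rises to a double bond, C7-C3 drops to a single bond and C4-N5 drops to a single bond.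

Where does the geometry come from? The saddle point and the minima on both sides were optimised at B3LYP-D3(BJ)/def2-SVP, in the gas phase, and every other level you meet here is a single point on those geometries. Two questions are open for you. How high is the barrier to moving H2 from C2 to N5, and how far does that number differ from level to level? And what separates the two sides in energy?

Energies are given in electronic energy at B3LYP-D3(BJ)/def2-SVP in the gas phase, unless something else is named, and a barrier is counted from the reactant at its lowest located minimum.

Begin with the level of the geometry itself. The step carries a barrier of 23.3 kcal/mol in electronic energy above the reactant at its lowest located minimum at B3LYP-D3(BJ)/def2-SVP in the gas phase. For the two sides the calculation gives a reaction energy of 0.0 kcal/mol in electronic energy between the separate, relaxed molecules of the two sides at B3LYP-D3(BJ)/def2-SVP in the gas phase.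

Now keep the method and change the basis set: what comes of B3LYP-D3(BJ)/6-31G(d)? You get a barrier of 27.0 kcal/mol in electronic energy above the reactant at its lowest located minimum at B3LYP-D3(BJ)/6-31G(d)//B3LYP-D3(BJ)/def2-SVP in the gas phase. The two sides come out with a reaction energy of 3.6 kcal/mol in electronic energy between the separate, relaxed molecules of the two sides at B3LYP-D3(BJ)/6-31G(d)//B3LYP-D3(BJ)/def2-SVP in the gas phase. Set against B3LYP-D3(BJ)/def2-SVP, B3LYP-D3(BJ)/6-31G(d)//B3LYP-D3(BJ)/def2-SVP raises the barrier, counted from the reactant at its lowest located minimum, by 3.7 kcal/mol, both in electronic energy in the gas phase.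

Stay on that basis set and take B3LYP/6-31G(d). How high now? The step needs a barrier of 27.3 kcal/mol in electronic energy above the reactant at its lowest located minimum at B3LYP/6-31G(d)//B3LYP-D3(BJ)/def2-SVP in the gas phase. The two sides show a reaction energy of 3.9 kcal/mol in electronic energy between the separate, relaxed molecules of the two sides at B3LYP/6-31G(d)//B3LYP-D3(BJ)/def2-SVP in the gas phase. Set against B3LYP-D3(BJ)/def2-SVP, B3LYP/6-31G(d)//B3LYP-D3(BJ)/def2-SVP raises the barrier, counted from the reactant at its lowest located minimum, by 4.0 kcal/mol, both in electronic energy in the gas phase.

Then take M06-2X/6-31G(d), still on that basis set. What is its barrier? You find a barrier of 28.9 kcal/mol in electronic energy above the reactant at its lowest located minimum at M06-2X/6-31G(d)//B3LYP-D3(BJ)/def2-SVP in the gas phase. Across the two sides there is a reaction energy of 3.4 kcal/mol in electronic energy between the separate, relaxed molecules of the two sides at M06-2X/6-31G(d)//B3LYP-D3(BJ)/def2-SVP in the gas phase. Set against B3LYP-D3(BJ)/def2-SVP, M06-2X/6-31G(d)//B3LYP-D3(BJ)/def2-SVP raises the barrier, counted from the reactant at its lowest located minimum, by 5.6 kcal/mol, both in electronic energy in the gas phase.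

Now return to the basis set of the geometry, with a different method: ωB97X-D/def2-SVP. Here the step requires a barrier of 24.7 kcal/mol in electronic energy above the reactant at its lowest located minimum at ωB97X-D/def2-SVP//B3LYP-D3(BJ)/def2-SVP in the gas phase. The two sides carry a reaction energy of -0.2 kcal/mol in electronic energy between the separate, relaxed molecules of the two sides at ωB97X-D/def2-SVP//B3LYP-D3(BJ)/def2-SVP in the gas phase. Set against B3LYP-D3(BJ)/def2-SVP, ωB97X-D/def2-SVP//B3LYP-D3(BJ)/def2-SVP raises the barrier, counted from the reactant at its lowest located minimum, by 1.4 kcal/mol, both in electronic energy in the gas phase.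

The final stop has a basis set of its own: PBE0-D3(BJ)/def2-TZVP. What do you find there? The step has a barrier of 22.6 kcal/mol in electronic energy above the reactant at its lowest located minimum at PBE0-D3(BJ)/def2-TZVP//B3LYP-D3(BJ)/def2-SVP in the gas phase. For the two sides you get a reaction energy of -0.4 kcal/mol in electronic energy between the separate, relaxed molecules of the two sides at PBE0-D3(BJ)/def2-TZVP//B3LYP-D3(BJ)/def2-SVP in the gas phase. Set against B3LYP-D3(BJ)/def2-SVP, PBE0-D3(BJ)/def2-TZVP//B3LYP-D3(BJ)/def2-SVP moves the barrier, counted from the reactant at its lowest located minimum, by 0.7 kcal/mol, which counts as about the same, both in electronic energy in the gas phase.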